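`CO[CH3:5].[O:9]=[CH2:2]`

An ether oxygen sits directly on C5 in `CO[CH3:5].[O:9]=[CH2:2]>>CO[CH2:5][CH2:2][OH:9]`, and that oxygen carries a methyl group as well. The steps of its class are taken from two public data sets and computed anew: those in which the same pattern of bonds between the same elements forms, breaks and changes in order. The left-hand molecule is dimethyl ether, `CO[CH3:5]`: C5 is one of its two methyl carbons, and beside the oxygen it bears H5 and two other hydrogens. The two methyl groups are the same as drawn, and the labels mark C5 as the one that reacts. The right-hand molecule is formaldehyde, `[O:9]=[CH2:2]`: C2 bears two hydrogens and a double bond to O9, and O9 bears nothing else. Neither molecule has a formal charge, and no third molecule is drawn in the step: no acid, no base, no metal. So C5 brings a carbon-hydrogen bond, and C2 and O9 bring a carbon-oxygen double bond. The two molecules join across these bonds. C5-H5 breaks, which takes H5 off the ether. O9-H5 forms, C5-C2 forms, and C2-O9 drops to a single bond. Two bonds form and one breaks in this one step, and C2 and O9 stay joined. At the saddle point C5, C2, O9 and H5 make up a ring of four atoms. The ether oxygen, its methyl group and the other hydrogens on carbon take no part in these changes: none of their bonds stands among those that change. The product is `CO[CH2:5][CH2:2][OH:9]`: C5 now bears C2 where it bore H5, and O9 is the oxygen of a hydroxyl group on C2. The geometries come from B3LYP-D3(BJ)/def2-SVP; the barriers, electronic energies in the gas phase, count from the separated molecules. This step's barrier is 77.0 kcal/mol at B3LYP/def2-SVP and 73.8 kcal/mol at B3LYP-D3(BJ)/def2-SVP: it moves by -3.2 kcal/mol. Among the 89 steps of its class computed alike the median move is -4.8 kcal/mol; between -6.6 kcal/mol and -3.8 kcal/mol lie eight of ten: this step lies over the upper end of that span. What to allow for on a next step of this class computed alike: 1.8 kcal/mol around the barrier at B3LYP/def2-SVP with the class's median added, as in eight of ten or more of these steps. This step's own sum, 72.2 kcal/mol, misses its barrier at B3LYP-D3(BJ)/def2-SVP by 1.6 kcal/mol: within the allowance; that allowance is the span's longer side: a step can lie beyond the nearer end of the span and within the allowance; with nothing added the two barriers lie 3.2 kcal/mol apart; this step is one of the 89 steps counted.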